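In `C[C:7](=O)[N:6](C)/[CH:4]=[N:9]/c1cccc(Cl)c1>>C[C:7](=O)[N:9](c1cccc(Cl)c1)/[CH:4]=[N:6]/C`, the left side has N6 bearing a methyl group and the acetyl group, whose carbonyl carbon is C7, and N9 bearing a phenyl ring with chlorine meta to the nitrogen. Between them stands C4, a carbon with one hydrogen, single-bonded to N6 and double-bonded to N9.

As drawn, from left to right, this step is a 1,3-shift of an acyl group between the two nitrogens of an amidine.

Which bonds change, and between which atoms? C7 passes from N6 to N9: C7-N9 forms and C7-N6 breaks. N6-C4 rises to a double bond, and C4-N9 drops to a single bond.

What then stands at each nitrogen? In the product, N9 has three neighbours: C7, C4 and a ring carbon. N6 has two: C4 and the methyl carbon. In the reactant the counts are three at N6 and two at N9.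

Each barrier stands above the reactant at its lowest located minimum; every barrier here is an electronic energy at B3LYP-D3(BJ)/def2-SVP; nothing was optimised in a solvent model: the gas-phase geometries are kept, and the energy in such a model is computed on them as they are.

The barrier of this step is 39.0 kcal/mol in the gas phase, 38.2 kcal/mol in a conductor-like polarizable continuum model of acetonitrile: the change of medium shifts the barrier by -0.8 kcal/mol.

In the class as counted, 86 steps, eight of ten shifts lie from -3.8 kcal/mol to -0.8 kcal/mol, around a median of -2.1 kcal/mol; this step, itself counted, lies at the upper edge of that span.

Should a further step of the class come up, the estimate of the barrier in the conductor-like model of acetonitrile is the value in the gas phase less 2.1 kcal/mol; the margin on that is 1.7 kcal/mol, the farthest that the span runs from its median; that margin is on the change of medium alone; with 1.7 kcal/mol of margin on 2.1 kcal/mol, eight cases of ten share the sign of the shift, while its size runs from -3.8 kcal/mol to -0.8 kcal/mol.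

This step's barrier by the rule is 39.0 kcal/mol less 2.1 kcal/mol, which is 36.9 kcal/mol, and the calculation in the conductor-like model of acetonitrile has 38.2 kcal/mol; the two lie 1.3 kcal/mol apart, inside the margin; the barrier in the gas phase, left as it is, lies 0.8 kcal/mol from the value computed in the conductor-like model of acetonitrile: nearer than the rule's estimate.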